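I begin at the reactant end of the path, with both partners as drawn: `[CH:4]#[N+:9][CH2-:1].CC(C)[C:2]#[C:7]C>>CC(C)[C:2]1=[C:7](C)[CH2:1][N:9]=[CH:4]1`. As drawn, from left to right, this step is a 1,3-dipolar cycloaddition of a nitrile ylide to an alkyne.

I read the left side atom by atom. The first partner is `[CH:4]#[N+:9][CH2-:1]`. C4 carries one hydrogen and is triply bonded to N9. N9 is singly bonded to C1. N9 holds the formal positive charge, and C1, a methylene end, holds the formal negative charge. The second partner is `CC(C)[C:2]#[C:7]C`. Its triple bond joins C2 and C7. C2 carries the isopropyl group. C7 carries the methyl group.

Now the right side: `CC(C)[C:2]1=[C:7](C)[CH2:1][N:9]=[CH:4]1`. The drawn ring has five atoms. I walk round it to be sure: C2, C7, C1, N9, C4, and back to C2. The chain C4, N9, C1 supplies three ring atoms, and C2 and C7 supply two. Two bonds form: C4-C2 and C1-C7. So C4 ends up on the carbon with the isopropyl group, and C1 ends up on the carbon with the methyl group. C2-C7 is a triple bond on the left and a double bond on the right, and so is C4-N9. The formal charges are gone from the right side. C1 keeps its two hydrogens, and C4 keeps its one. That is all the drawing tells me.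

Now I need a yardstick for the path. The level is B3LYP-D3(BJ)/def2-SVP in the gas phase and the energies are given in electronic energy, unless something else is named; a barrier is counted from the complex of the two partners. Bond orders are Wiberg bond orders in the IAO basis.

I fix my eye on two pairs of atoms: C4 with C2, and C1 with C7. In the calculation, 25% into the stretch of the path in which the bonds change, the electronic energy at B3LYP-D3(BJ)/def2-SVP in the gas phase stands at 14.8 kcal/mol above the complex of the two partners; C4-C2 is 2.46 Å long (bond order 0.20), C1-C7 is 2.46 Å long (0.20).

Where does the transition state lie? The transition state lies at 26% of the stretch of the path in which the bonds change.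

How far have the two forming bonds come at that saddle point? The two forming bonds have made 20% of their change in bond order at the transition state, on average: by that measure (under 40% early, over 60% late) it is early; where it lies on the way, in per cent of the stretch, is another measure.

How high is the saddle point? The climb comes out as a barrier of 14.8 kcal/mol in electronic energy above the complex of the two partners at B3LYP-D3(BJ)/def2-SVP in the gas phase. Beside it stands a barrier of 16.0 kcal/mol in electronic energy above the complex of the two partners at ωB97M-V/def2-TZVP//B3LYP-D3(BJ)/def2-SVP in the gas phase.

Along the path the bonds change in one stage.

I move on along the path and return to the same two pairs, C4 with C2 and C1 with C7. On the computed path, 73% into the stretch of the path in which the bonds change, the electronic energy at B3LYP-D3(BJ)/def2-SVP in the gas phase stands at 28.3 kcal/mol below the complex of the two partners; C4-C2 is 1.91 Å long (bond order 0.81), C1-C7 is 1.87 Å long (0.83).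

At 73% of that stretch the path is not yet at its end: the energy there lies 55.0 kcal/mol above the minimum at the product end of the path. The step has a reaction energy in electronic energy between the minima at the two ends of the path at B3LYP-D3(BJ)/def2-SVP in the gas phase that comes to -83.3 kcal/mol.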